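`C[c:9]1[n:1][n:10][cH:5][n:3][n:6]1.[CH2:2]=[CH2:4]>>C[C@@:9]12[N:1]=[N:10][C@@H:5]([N:3]=[N:6]1)[CH2:4][CH2:2]2`

`C[c:9]1[n:1][n:10][cH:5][n:3][n:6]1.C[Se][CH:2]=[CH2:4]>>C[Se][C@H:2]1[C@@:9]2(C)[N:1]=[N:10][C@H:5]([N:3]=[N:6]2)[CH2:4]1`

Taken from left to right as drawn, each of the two reactions is a Diels-Alder reaction of an azine with an alkene or allene.

One group is changed: where the hydrogen member has a hydrogen on C2, the methylseleno member has a methylseleno group. On the left-hand side of each reaction stand two molecules. One is the same in both members: a six-membered ring of four nitrogens and two carbons, running C9, N1, N10, C5, N3, N6, with a methyl group on C9 and a hydrogen on C5. The other is the alkene, with C2 and C4 as its double-bonded carbons. On the right-hand side stands one molecule, a cage in which C9 and C5 are joined by three bridges of two atoms each: N1 and N10, N6 and N3, C2 and C4. The right-hand side has two bonds that the left-hand side has not: C9-C2 and C5-C4. No pair of atoms bonded on the left is parted on the right. C2-C4 drops to a single bond; C9-N1, C9-N6, N3-C5 and N10-C5 drop to single bonds; N1-N10 and N6-N3 rise to double bonds. The methylseleno group sits directly on C2 on both sides: on the left on a carbon of the double bond, on the right on a carbon of the new bond C9-C2.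

One definition serves both members: right-hand side less left-hand side, taken between the separate, relaxed molecules of the two sides; the four numbers rest on the structures optimised at B3LYP-D3(BJ)/def2-SVP, on which the harmonic frequencies are computed at the same level; only the kind of energy changes; level and medium stay B3LYP-D3(BJ)/def2-SVP and the gas phase; reaction energies are ranked with their signs, the more negative being the lower, and not ranked at 1.0 kcal/mol or less apart; free energy is meant at 298.15 K, with each molecule as an ideal gas at 1 atm; where two molecules become one, the free motion of two is traded for vibration in one, and the entropy so lost puts the reaction energy in free energy above the electronic one.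

In electronic energy the hydrogen member shows a reaction energy of -24.9 kcal/mol, the methylseleno member one of -22.3 kcal/mol; the difference comes to 2.6 kcal/mol, and the lower value belongs to the hydrogen member.

Taken in free energy, the reaction energy is -6.1 kcal/mol in the hydrogen member's case and -3.0 kcal/mol in the methylseleno member's; the two differ by 3.1 kcal/mol, with the hydrogen member the lower.

Run the methylseleno member's reaction forwards and the hydrogen member's backwards, on paper: the energy of that exchange is the methylseleno member's reaction energy less the hydrogen member's.

The step from electronic energy to free energy changes the reaction energy of the hydrogen member by +18.8 kcal/mol and that of the methylseleno member by +19.3 kcal/mol; that takes the difference from +2.6 kcal/mol to +3.1 kcal/mol: a change of 0.5 kcal/mol.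

For this class the count runs over 319 pairs, which draw on 277 reactions: 0.6 kcal/mol is the median size of a difference's change, 18.9 kcal/mol that of a reaction energy's shift; in eight pairs out of ten the change is 1.1 kcal/mol or less; a lower member is named in electronic energy in 233 pairs; in free energy that member stays lower in 213, gives way in none, and the call is too close in 20; this pair was itself counted for the class.

For a pair of the class that was not counted, estimate the difference in free energy by the one in electronic energy; eight times out of ten the two lie within 1.1 kcal/mol; in 213 of the 233 ranked pairs the lower member stays the same; a difference changes by 0.6 kcal/mol in the median, a reaction energy on its own shifts by 18.9 kcal/mol: at least twice as much; agreement between the two settings is counted; the accuracy of the harmonic treatment is a separate matter.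

The rule, applied to this pair, misses by 0.5 kcal/mol, within the 1.1 kcal/mol allowed; the ranking is the same both times: the hydrogen member lies lower in electronic energy and in free energy.

How often such an estimate holds was counted on some computed cases of the class; for further cases it may hold less often.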